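Student: In what order do the bonds change when this allyl cyanate rearranges, and how high is the barrier?

Start with what the drawing shows. The reactant is `c1ccc(O[C@H:2]([CH:9]=[CH2:3])[O:5][C:8]#[N:4])cc1`. C2 is a carbon with four different neighbours: a hydrogen, the oxygen of a phenoxy group, the oxygen O5 of the cyanate group, and C9 of a vinyl group. C9 is doubly bonded to the terminal methylene carbon C3. On the other side, O5 is joined to C8, and C8 is triply bonded to N4. The product is `c1ccc(O/[CH:2]=[CH:9]/[CH2:3][N:4]=[C:8]=[O:5])cc1`. Comparing the two, N4-C3 forms and O5-C2 breaks. C2-C9 rises to a double bond, and C9-C3 drops to a single bond. C8-O5 rises to a double bond too, while the triple bond between N4 and C8 is drawn as a double bond in the product. The reacting atoms C2, C9, C3, N4, C8 and O5 form a ring of six atoms at the transition state.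

What would one expect from these structures alone? A forecaster who saw no numbers expected a pericyclic shift through a single transition state, with no intermediate along the way. The forecaster reasoned that the lone pair of the phenoxy oxygen could support C2 as its bond to the cyanate oxygen stretches. It reasoned also that the departing cyanate fragment should carry partial negative charge comfortably by spreading it onto nitrogen. The forecaster concluded that the breaking of the old bond would run ahead of the making of the new one. It thought that the same support at C2 should make the barrier smaller than in an allyl cyanate lacking the phenoxy group. The forecaster judged the reaction strongly exothermic, so that the transition state should look like the reactant.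

Now follow the path. Two conventions come at the outset: what follows is electronic energy at B3LYP-D3(BJ)/def2-SVP in the gas phase wherever nothing else is named, with each barrier counted from the minimum at the reactant end of the path, and bond orders are Wiberg bond orders in the IAO basis.

Look at the two sigma bonds near the reactant end of the path, where N4 and C3 stand apart: 1% into the stretch of the path in which the bonds change, the electronic energy at B3LYP-D3(BJ)/def2-SVP in the gas phase stands at 3.4 kcal/mol above the minimum at the reactant end of the path; N4-C3 is 3.03 Å long (bond order 0.01), O5-C2 is 1.58 Å long (0.70).

The next place to look is the top of the energy profile, again with an eye on these two bonds: 30% into that stretch the energy stands at 7.8 kcal/mol; N4-C3 is 2.67 Å long (bond order 0.10), O5-C2 is 2.06 Å long (0.29).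

For the height of the top, the path has a 7.8 kcal/mol barrier in electronic energy above the minimum at the reactant end of the path at B3LYP-D3(BJ)/def2-SVP in the gas phase. A second energy evaluation on the same geometries yields a 12.9 kcal/mol barrier in electronic energy above the minimum at the reactant end of the path at ωB97M-V/def2-TZVP//B3LYP-D3(BJ)/def2-SVP in the gas phase.

That leaves the forecast to be checked. On the height, the blind forecast of 19.0 kcal/mol for the barrier in electronic energy above the minimum at the reactant end of the path at B3LYP-D3(BJ)/def2-SVP in the gas phase came out 11.2 kcal/mol too high. Concerning the sequence you asked about, the blind forecast that O5-C2 would change before N4-C3 along the path holds: along the path O5-C2 changes before N4-C3. The forecast that the transition state would be early holds: judged by how far the bond changes have come, the transition state is early. As for the number of stages, the forecast that the path would run in one stage holds: the path has a single stage.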